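In `COC(=O)C[N+:5](=[CH2:8])[O-:9].FC(F)(F)[C:2]#[CH:4]>>COC(=O)C[N:5]1[CH2:8][CH:4]=[C:2](C(F)(F)F)[O:9]1` the two bonds to be made are C8-C4 and O9-C2, and every bond between the reacting atoms on the left survives on the right, at the same or a reduced order. The step drawn here, read from left to right, is a 1,3-dipolar cycloaddition of a nitrone to an alkyne. The nitrone `[CH2:8]=[N+:5]([O-:9])CC(=O)OC` supplies three of the reacting atoms in a chain: C8, N5 and O9. C8 is a methylene carbon with two hydrogens, joined to N5 by a double bond, and O9 is joined to N5 by a single bond. N5 bears the formal positive charge and O9 the formal negative charge. The third substituent on N5 is a methylene group that links it to the carbonyl carbon of a methyl ester. The alkyne `[CH:4]#[C:2]C(F)(F)F` supplies the other two reacting atoms, C2 and C4, joined by a triple bond. It is a terminal alkyne: C4 bears one hydrogen and C2 bears the trifluoromethyl group. The two ends of the nitrone chain meet the two alkyne carbons in one definite sense, as drawn: C8 goes to the hydrogen-bearing C4, and O9 goes to C2, the carbon with the trifluoromethyl group. C8-N5 drops to a single bond, and C4-C2 drops to a double bond. N5-O9 is drawn as a single bond on both sides of the arrow. The product `COC(=O)C[N:5]1[CH2:8][CH:4]=[C:2](C(F)(F)F)[O:9]1` holds a new five-membered ring of N5, C8, C4, C2 and O9 with both formal charges gone; N5 keeps its ester side chain, and C2 now bears O9 beside the trifluoromethyl group. On geometries from B3LYP-D3(BJ)/def2-SVP throughout: electronic energies in the gas phase, with barriers from the complex of the two partners. From the separated molecules this step's barrier at B3LYP-D3(BJ)/def2-SVP reads 1.2 kcal/mol; they first bind to a complex 7.3 kcal/mol below them, and from that complex the barriers here are counted. The depth of the complex is no sharp number here: in a double-zeta basis close partners borrow each other's basis functions, and that lowers both the complex and the transition state by a few kcal/mol against the separated molecules. This step's barrier is 8.5 kcal/mol at B3LYP-D3(BJ)/def2-SVP and 11.4 kcal/mol at ωB97M-V/def2-TZVP: it moves by +2.9 kcal/mol. Its class, 230 steps computed alike, has a median of +2.4 kcal/mol for that change, with eight of ten from +0.8 kcal/mol to +3.4 kcal/mol: this step lies inside that span. For a next step of this class computed alike: add the class's median to the barrier at B3LYP-D3(BJ)/def2-SVP and allow for 1.6 kcal/mol: in eight of ten or more of these steps the sum lay that near the barrier at ωB97M-V/def2-TZVP. For this step too the sum came within the allowance: 10.9 kcal/mol, 0.5 kcal/mol from its barrier at ωB97M-V/def2-TZVP; with nothing added the two barriers lie 2.9 kcal/mol apart; this step is one of the 230 steps counted.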